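At the reactant end of the path the molecule is an open chain, with a methyl group at one terminus and a cyclobutyl ring at the other. Drawn with labels on the reacting atoms, the step runs `C[C:4]#[N+:6][N-:8]/[CH:2]=[N:5]/C1CCC1>>C[c:4]1[n:6][n:8][cH:2][n:5]1C1CCC1`.

As drawn, from left to right, this step is a ring closure of an N-imidoyl nitrile imine to a 4H-1,2,4-triazole.

Read the chain from the methyl end. The methyl group sits on C4, and C4 is tied by a triple bond to N6, which carries the formal positive charge. N6 is joined to N8, which carries the formal negative charge. N8 is joined by a single bond to C2, which bears a hydrogen, and C2 is joined by a double bond to N5. N5 carries the cyclobutyl ring.

On the right of the arrow the formal charges are gone. The drawing there holds a five-membered ring of two carbons and three nitrogens, with the cyclobutyl ring on one nitrogen and the methyl group on a neighbouring carbon. C4-N5 is the one bond drawn as forming, and no bond is drawn as breaking. C4-N6, N8-C2 and C2-N5 also stand in that ring.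

Two conventions come in here. Unless something else is named, an energy here is an electronic energy at B3LYP-D3(BJ)/def2-SVP in the gas phase and a barrier is counted from the minimum at the reactant end of the path. The bond orders are of Wiberg's kind, in the IAO basis. How far apart do C4 and N5 stand at the opening of the stretch in which the bonds change? In the calculation, the point at 1% of the stretch of the path in which the bonds change has an electronic energy at B3LYP-D3(BJ)/def2-SVP in the gas phase of 5.8 kcal/mol above the minimum at the reactant end of the path, with 2.60 Å for C4-N5 (bond order 0.12).

The path runs in one stage. How high is the barrier on the way from the open chain to the ring? The calculation finds a barrier that comes to 6.2 kcal/mol in electronic energy above the minimum at the reactant end of the path at B3LYP-D3(BJ)/def2-SVP in the gas phase. Beside it stands a barrier that comes to 4.7 kcal/mol in electronic energy above the minimum at the reactant end of the path at ωB97M-V/def2-TZVP//B3LYP-D3(BJ)/def2-SVP in the gas phase.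

Where does the transition state lie on the stretch? 16% of the stretch of the path in which the bonds change lies before the transition state.

How far has the bond change come at that saddle point? Judged by how far the bond change has come at the transition state, 12% (under 40% early, over 60% late), the transition state is early; the per cent of the stretch says where it lies on the way, which is another measure.

At which point of the stretch has C4-N5 changed by half? C4-N5 is half changed at 56% of the stretch of the path in which the bonds change.

The bond to look at is C4-N5, the one that closes the ring. What has become of it at the close of the stretch? The point at 99% of the stretch of the path in which the bonds change has an electronic energy at B3LYP-D3(BJ)/def2-SVP in the gas phase of 33.5 kcal/mol below the minimum at the reactant end of the path, with 1.48 Å for C4-N5 (bond order 1.12).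

The path goes on beyond the point at 99% of that stretch: the energy there is still 18.7 kcal/mol above the minimum at the product end of the path. The step has a -52.2 kcal/mol reaction energy in electronic energy between the minima at the two ends of the path at B3LYP-D3(BJ)/def2-SVP in the gas phase. B3LYP-D3(BJ)/def2-SVP puts this step's reaction energy too high: on the same geometries ωB97M-V/def2-TZVP gives -59.5 kcal/mol.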